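What is the barrier of the step `CC[N+:7](=[CH2:6])[O-:4].C[C:8](C)=[CH:3]C(=O)C(F)(F)F>>CC[N:7]1[CH2:6][C:8](C)(C)[C@@H:3](C(=O)C(F)(F)F)[O:4]1`, and what does its transition state look like? The forecaster saw the structures, the bonds that change, the level and the medium, and no number of the calculation. As drawn, from left to right, this step is a 1,3-dipolar cycloaddition of a nitrone to an alkene. Partner A is `[CH2:6]=[N+:7]([O-:4])CC`, which bears O4, C6 and N7, and partner B is `C[C:8](C)=[CH:3]C(=O)C(F)(F)F`, which bears C3 and C8.

The drawn structures give the starting point. In partner A, N7 carries the ethyl group and a formal positive charge, O4 carries a formal negative charge, and C6 is a methylene end. In partner B, C8 carries two methyl groups and C3 carries the trifluoroacetyl group. Two bonds form, C6-C8 and O4-C3. C6-N7 drops to a single bond. C8-C3 drops to a single bond as well. The drawn product has a five-membered ring made of O4, N7, C6, C8 and C3.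

The forecaster reasoned that the trifluoroacetyl group on C3 would make partner B a strong acceptor of density from partner A. It expected charge to spread onto the ketone oxygen. That pull alone should make C6-C8 the more advanced bond. The forecaster argued that the two methyl groups on C8 would resist close approach and push that contact back out. It concluded that the two effects would roughly cancel. It expected both forming bonds to be close in length, with C6-C8 slightly the shorter. The forecaster reasoned that forming a bond at C8 would raise the barrier. It assumed that starting from the complex of the two partners would add a little to the climb. The forecaster pictured a central transition state, with both new bonds substantially but incompletely formed.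

The answer now turns to the calculation, beginning with the geometry. The reacting atoms form a ring of five atoms in this exo transition state, with the trifluoroacetyl carbonyl group s-cis to the reacting C8-C3 double bond. The optimised structure has C6-C8 at 1.94 Å at the transition state. The forecast of 2.18 Å for C6-C8 is 0.24 Å longer than the calculated value. The second forming bond appears in the same structure as O4-C3 at 2.44 Å. The forecast of 2.24 Å for O4-C3 is 0.20 Å shorter than the calculated value. The closed ring then shows C6-C8 at 1.54 Å at the product end of the path and O4-C3 at 1.41 Å.

Bond orders come next. Charges are IAO charges and bond orders are Wiberg bond orders in the IAO basis, at B3LYP-D3(BJ)/def2-SVP. For the two forming bonds, the bond order of C6-C8 at the transition state, 0.52, is larger than that of O4-C3, 0.22. C6-C8 stands at 53% of its change in bond order at the transition state, and O4-C3 stands at 22% of its change in bond order. The two forming bonds have made 38% of their change in bond order on average. For the bonds of the two original partners, the saddle point has a C6-N7 bond order of 1.27, a C8-C3 bond order of 1.33 and an N7-O4 bond order of 1.32. The sequence and the shape of the path are the next items. Along the path C6-C8 changes before O4-C3, and the path runs in one stage. Now the place of the transition state on the path. The blind forecast that the transition state would be central does not hold: this is an early transition state.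

The frontier orbitals describe the two partners apart. Partner A has the HOMO of partner A at -6.1 eV at B3LYP-D3(BJ)/def2-SVP and the LUMO of partner A at -0.7 eV at B3LYP-D3(BJ)/def2-SVP. Partner B has the HOMO of partner B at -7.5 eV at B3LYP-D3(BJ)/def2-SVP and the LUMO of partner B at -2.3 eV at B3LYP-D3(BJ)/def2-SVP. Across the two partners, the gap from the HOMO of partner B to the LUMO of partner A at B3LYP-D3(BJ)/def2-SVP, 6.8 eV, is larger than the gap from the HOMO of partner A to the LUMO of partner B at B3LYP-D3(BJ)/def2-SVP, 3.8 eV. As for the flow of charge, partner A has given up 0.14 e of charge at the transition state, and partner B has taken up 0.14 e of charge at the transition state.

Energies are the last part of the answer. The level is ωB97M-V/def2-TZVP//B3LYP-D3(BJ)/def2-SVP in the gas phase, the energies are given in electronic energy and a barrier is counted from the complex of the two partners, unless something else is named. Reaching the saddle-point geometry has its price in each partner: the electronic distortion energy of partner B at B3LYP-D3(BJ)/def2-SVP in the gas phase, 16.8 kcal/mol, is larger than that of partner A, 12.0 kcal/mol. That same geometry carries an electronic interaction energy of -23.6 kcal/mol between the two distorted partners at the transition state at B3LYP-D3(BJ)/def2-SVP in the gas phase. The whole step comes with a -20.6 kcal/mol reaction energy at ωB97M-V/def2-TZVP//B3LYP-D3(BJ)/def2-SVP in the gas phase, in electronic energy, between the minima at the two ends of the path. Next comes a barrier of 5.3 kcal/mol at B3LYP-D3(BJ)/def2-SVP in the gas phase, in electronic energy, above the separated molecules. The barrier the question asks for is a barrier of 20.1 kcal/mol at ωB97M-V/def2-TZVP//B3LYP-D3(BJ)/def2-SVP in the gas phase, in electronic energy, above the complex of the two partners. The blind forecast of 16.5 kcal/mol for the barrier in electronic energy above the complex of the two partners at ωB97M-V/def2-TZVP//B3LYP-D3(BJ)/def2-SVP in the gas phase lies 3.6 kcal/mol under the calculated value.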